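A: `OO[C:14]1([OH:9])N[CH2:4]1.[CH2:7]=[CH2:8]>>OO[C:14](N[CH2:4][CH2:8][CH3:7])=[O:9]` is the first reaction, and `O/[CH:12]=[CH:11]/O.N[CH:1]=[O:5]>>N[CH:1]1[O:5][CH:11](O)[CH:12]1O` is the second reaction.

B: Take the drawing of the first reaction. Start at C14 and tell me what it carries.

A: C14 sits in a three-membered ring with C4 and a nitrogen. Outside the ring it carries a hydroperoxy group and a hydroxy group, whose oxygen is O9 and whose hydrogen is H9. C4 is the methylene corner of the ring. The molecule that meets this ring is ethene, with C7 and C8 as its methylene ends.

B: Place the hydrogens on the ring compound and on ethene for me.

A: They sit on the outer oxygen of the hydroperoxy group, on O9, on the ring nitrogen, on C4, and on C7 and C8.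

B: Now the ring bond C4-C14.

A: C4-C14 breaks, and the three-membered ring opens. C4-C8 forms, which ties the methylene carbon of the old ring to one end of ethene.

B: That leaves H9 and the other end of ethene.

A: O9-H9 breaks and C7-H9 forms, which puts H9 on C7. C14-O9 rises to a double bond, and C8-C7 drops to a single bond.

B: Two bonds form and two break, then, and two others change their order. Give me the ring through H9 and C7.

A: The reacting atoms H9, O9, C14, C4, C8 and C7 form a ring of six atoms at the transition state.

B: Read the product outward from C14.

A: C14 now carries a double bond to O9, the hydroperoxy group and the nitrogen. The nitrogen keeps its hydrogen and bears a straight chain of C4, C8 and C7, with C7 as a methyl end that holds the former H9. The three-membered ring is gone, and a carbon-oxygen double bond and a three-carbon chain stand in its place.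

A: The level is ωB97M-V/def2-TZVP on geometries from B3LYP-D3(BJ)/def2-SVP in the gas phase throughout; each barrier is counted from the separated molecules. Zero-point and thermal terms come from a frequency calculation at B3LYP-D3(BJ)/def2-SVP, at 298.15 K. The first reaction's barrier in kcal/mol: electronic energy 46.6; with zero-point energy 45.3; enthalpy 44.4; free energy (harmonic, 1 atm) 56.2; free energy (low modes after Grimme, 1 M) 54.5.

B: Turn to the second reaction. Start at C11 and C12 and say what they carry.

A: C11 and C12 are the carbons of a carbon-carbon double bond, and each carries a hydroxy group and a hydrogen. The molecule that meets them is formamide. Its carbon C1 carries an amino group and a hydrogen and is double-bonded to O5.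

B: Pair up the atoms for me, from C1 and O5 outward.

A: C1-C12 forms and O5-C11 forms. C11-C12 drops to a single bond, and C1-O5 drops to a single bond.

B: C1-O5 is still there in the drawing of the product, then, and C11-C12 as well.

A: Yes, each remains as a single bond between the same atoms. The reacting atoms C1, O5, C11 and C12 form a ring of four atoms at the transition state.

B: Describe the product ring, going round from C1.

A: The product holds a ring of four atoms: C1, O5, C11 and C12 in that sequence, with O5 as the ring oxygen. Every hydrogen stays on the atom that bears it in the drawing, on the two hydroxy oxygens, on C11 and C12, on C1 and on the amino nitrogen. The amino group stays on C1, and the hydroxy groups stay on C11 and C12.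

A: For the second reaction, in kcal/mol: 48.0 in electronic energy, 50.1 with zero-point energy, 48.7 as an enthalpy, 62.7 as a free energy (harmonic, 1 atm), 60.9 as a free energy (low modes after Grimme, 1 M). At 298.15 K a move of the standard state from 1 atm to 1 M takes 1.9 kcal/mol (RT ln 24.46) off both free-energy barriers: two molecules become one saddle point in each reaction. What is left of the last step once the standard state is set aside, about +0.1 in the first reaction and about 0.0 kcal/mol in the second, is the low modes' treatment after Grimme.

B: Lay the two drawings next to each other. The first reaction opens a three-membered ring and ends with an open chain on nitrogen, and the second reaction closes a ring of four atoms.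

A: Each drawing also has a carbon-carbon double bond that ends single, and a carbon-oxygen bond whose order changes: up in the first reaction, down in the second reaction. Across the two drawings, one or more of the bonds that form or break in the first reaction end at a hydrogen atom, in the second reaction none does; both start from two molecules and end as one; the two are paired because their electronic barriers lie within 5.0 kcal/mol, their heavy atoms within three, they share no molecule and are not of one class. The second reaction's barrier is the higher in both: by 1.4 kcal/mol in electronic energy and by 6.4 kcal/mol in free energy (low modes after Grimme, 1 M), a gap wider by 5.0 kcal/mol. Step by step, the first reaction's barrier less the second's changes by -3.4 with zero-point energy, by +0.5 on the way to enthalpy, by -2.2 on the way to free energy and by +0.1 kcal/mol in the last step; a plus raises the first reaction's barrier against the second's. The largest of the four parts is that of zero-point energy; in 57 of every 100 pairs of this kind (a hydrogen at the changing bonds in one reaction alone; both from two molecules to one) chosen as this one is, computed alike, in which one step leads at all, the same step leads. Adding zero-point energy moves the first reaction's barrier by -1.3 and the second reaction's by +2.1 kcal/mol: the first reaction's step is the lower.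

B: O9-H9 sits in the hydroxy group on C14, the ring carbon that also bears the hydroperoxy group, and it breaks.

A: Counted off the drawings, the first reaction has nine bonds to hydrogen at its start and the second seven. Above 2,500 cm-1 the first reaction has nine modes in the two separate molecules and eight at the saddle point, the second seven and seven; in both the first count equals the number of bonds to hydrogen atoms; the first reaction has one such mode fewer at its saddle point and one bond to hydrogen that breaks, O9-H9; the second reaction has none fewer and none that breaks. Of the two zero-point steps the modes above 2,500 cm-1 give -5.2 in the first reaction and -0.5 kcal/mol in the second, the lower in the first reaction; all other modes together give +3.9 in the first and +2.6 kcal/mol in the second. In this pair, as in 67 of 100 of its kind, the lower zero-point step is that of the reaction with a hydrogen among the atoms whose bonds form or break; here every pair of the kind is counted, whichever step leads, and only the two zero-point steps are compared. The modes above 2,500 cm-1 are the stretches of the bonds to hydrogen; in the first reaction the hydrogen whose bond breaks has no such stretch at the saddle point, and that stretch's zero-point energy comes off the barrier; all other modes together close again 1.3 kcal/mol of the gap of 4.7 kcal/mol that the modes above 2,500 cm-1 put between the two zero-point steps.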